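In `C[Si](C)(C)[C:6]#[N+:2][O-:1]` the trimethylsilyl group sits directly on C6, and N2 and O1 complete the chain of three reacting atoms. N2 carries the formal positive charge and O1 the formal negative charge. In `Cl[CH:5]=[CH2:4]` the chlorine sits on C5, while C4 is a methylene end that bears only hydrogens. The step as drawn is `C[Si](C)(C)[C:6]#[N+:2][O-:1].Cl[CH:5]=[CH2:4]>>C[Si](C)(C)[C:6]1=[N:2][O:1][CH2:4][C@@H:5]1Cl`. As drawn, from left to right, this step is a 1,3-dipolar cycloaddition of a nitrile oxide to an alkene. Two bonds form, C6-C5 and O1-C4, and C5-C4 drops to a single bond. The ring of `C[Si](C)(C)[C:6]1=[N:2][O:1][CH2:4][C@@H:5]1Cl` has five atoms: C6, N2, O1, C4 and C5. This product shows a double bond between C6 and N2 and a single bond between N2 and O1, with the silyl group still on C6 and the chlorine still on C5.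

The forecaster reasoned that the silyl group would add to the barrier since the new bond at C6 would form to the chlorine-bearing carbon. It expected the silyl group to weaken the dipole electronically. The forecaster judged the alkene a mediocre partner for this dipole. It expected a somewhat wider frontier orbital gap than a simple alkyl alkene would offer. The forecaster concluded that these effects would push the barrier up. On the energy of the whole step, the forecaster reasoned that trading two pi bonds for two sigma bonds would favour the product side. It expected the chlorine on C5 and the silyl group on C6 to take back a little of that gain.

Unless something else is named, an energy here is an electronic energy at ωB97M-V/def2-TZVP on geometries from B3LYP-D3(BJ)/def2-SVP in the gas phase and a barrier is counted from the separated molecules. For this saddle point the calculation finds a barrier of 20.0 kcal/mol at ωB97M-V/def2-TZVP//B3LYP-D3(BJ)/def2-SVP in the gas phase, in electronic energy, above the separated molecules. The blind forecast of 15.0 kcal/mol for the barrier in electronic energy above the separated molecules at ωB97M-V/def2-TZVP//B3LYP-D3(BJ)/def2-SVP in the gas phase proved 5.0 kcal/mol too low.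

Zero-point energy comes in next, and the step shows a barrier of 21.0 kcal/mol at ωB97M-V/def2-TZVP//B3LYP-D3(BJ)/def2-SVP in the gas phase, in electronic energy with zero-point energy, above the separated molecules. Enthalpy then gives a barrier of 20.3 kcal/mol at ωB97M-V/def2-TZVP//B3LYP-D3(BJ)/def2-SVP in the gas phase, in enthalpy, above the separated molecules. The free energy of activation is the difference in free energy between the saddle point and its starting point, the quantity that enters the rate of a step. Its harmonic form gives a barrier of 33.3 kcal/mol at ωB97M-V/def2-TZVP//B3LYP-D3(BJ)/def2-SVP in the gas phase, in free energy (harmonic, 1 atm), above the separated molecules. The treatment of low modes after Grimme leaves a barrier of 33.6 kcal/mol at ωB97M-V/def2-TZVP//B3LYP-D3(BJ)/def2-SVP in the gas phase, in free energy (low modes after Grimme, 1 atm), above the separated molecules. On the molar standard state, the harmonic treatment comes to a barrier of 31.4 kcal/mol at ωB97M-V/def2-TZVP//B3LYP-D3(BJ)/def2-SVP in the gas phase, in free energy (harmonic, 1 M), above the separated molecules. The same standard state with the Grimme treatment comes to a barrier of 31.7 kcal/mol at ωB97M-V/def2-TZVP//B3LYP-D3(BJ)/def2-SVP in the gas phase, in free energy (low modes after Grimme, 1 M), above the separated molecules.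

The step has a -28.8 kcal/mol reaction energy at ωB97M-V/def2-TZVP//B3LYP-D3(BJ)/def2-SVP in the gas phase, in electronic energy, between the minima at the two ends of the path. The same path shows a -22.3 kcal/mol reaction energy at B3LYP-D3(BJ)/def2-SVP in the gas phase, in electronic energy, between the minima at the two ends of the path. The calculation also holds a -33.8 kcal/mol reaction energy at ωB97M-V/def2-TZVP//B3LYP-D3(BJ)/def2-SVP in the gas phase, in electronic energy, between the separate, relaxed molecules of the two sides. The blind forecast of -40.0 kcal/mol for the reaction energy in electronic energy between the separate, relaxed molecules of the two sides at ωB97M-V/def2-TZVP//B3LYP-D3(BJ)/def2-SVP in the gas phase proved 6.2 kcal/mol too low.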